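`C[S:6]C.COC[CH2:7][Br:4]`

Two bonds are at stake on this board: S6-C7 has to form and C7-Br4 has to break. Let us write the reaction down as drawn: `C[S:6]C.COC[CH2:7][Br:4]>>COC[CH2:7][S+:6](C)C.[Br-:4]`. As drawn, from left to right, this step is a bimolecular alkylation of a sulfide by an alkyl halide to a sulfonium salt.

Let us read the partners one at a time. In `C[S:6]C` S6 is bonded to two methyl carbons and bears no formal charge. In `COC[CH2:7][Br:4]` C7 is a methylene carbon bonded to Br4 and to a second methylene carbon, and that neighbour is bonded to the oxygen of a methoxy group. On the right, `COC[CH2:7][S+:6](C)C` has S6 bonded to three carbons, C7 among them, with a positive formal charge on S6. Br4 stands alone in `[Br-:4]` with a negative formal charge. The methoxy group appears unchanged on the right, as do the two methyl groups on S6. The left side carries no formal charge at all, and the right side carries a charge on each of its two species.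

Before we walk the path we agree on our terms. Barriers are counted from the complex of the two partners; unless something else is named they are given in electronic energy, in a conductor-like polarizable continuum model of acetonitrile, at B3LYP-D3(BJ)/ma-def2-SVP (with p functions on hydrogen); the geometries were optimised in that medium too. As for our measure of a bond, by bond order is meant the Wiberg bond order in the IAO basis.

Now we go from the reactant end toward the product end. Along the path the bonds change in one stage. Where does the transition state lie? The transition state lies at 47% of the stretch of the path in which the bonds change. The atoms to watch there are S6, C7 and Br4, with the two bonds that meet at C7: at 47% of the stretch of the path in which the bonds change the electronic energy at B3LYP-D3(BJ)/ma-def2-SVP (with p functions on hydrogen) in a conductor-like polarizable continuum model of acetonitrile is 15.9 kcal/mol above the complex of the two partners, with S6-C7 at 2.52 Å (bond order 0.37), C7-Br4 at 2.53 Å (0.46).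

How high is the barrier? The calculation gives a barrier of 15.9 kcal/mol in electronic energy above the complex of the two partners at B3LYP-D3(BJ)/ma-def2-SVP (with p functions on hydrogen) in a conductor-like polarizable continuum model of acetonitrile. Beside it stands a barrier of 21.6 kcal/mol in electronic energy above the complex of the two partners at ωB97M-V/def2-TZVP//B3LYP-D3(BJ)/ma-def2-SVP (with p functions on hydrogen) in a conductor-like polarizable continuum model of acetonitrile.

How far has the change of the two bonds come at the transition state? The two forming and breaking bonds have made 46% of their change in bond order at the transition state, on average: by that measure (under 40% early, over 60% late) it is central; where it lies on the way, in per cent of the stretch, is another measure.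

We turn to C7 again and to the two bonds on it, S6-C7 and C7-Br4: at 96% of the stretch of the path in which the bonds change the electronic energy at B3LYP-D3(BJ)/ma-def2-SVP (with p functions on hydrogen) in a conductor-like polarizable continuum model of acetonitrile is 0.6 kcal/mol above the complex of the two partners, with S6-C7 at 2.00 Å (bond order 0.87), C7-Br4 at 2.98 Å (0.05). Note that the point at 96% of that stretch is not the path's end: its energy stands 11.6 kcal/mol above the minimum at the product end of the path. For the step as a whole we find a reaction energy of -11.0 kcal/mol in electronic energy between the minima at the two ends of the path at B3LYP-D3(BJ)/ma-def2-SVP (with p functions on hydrogen) in a conductor-like polarizable continuum model of acetonitrile.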